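In `C[C:8](N)=[O:7].C/[N:1]=[CH:6]\N>>C[N:1]1[C:8](C)(N)[O:7][CH:6]1N` the bonds to be made are N1-C8 and C6-O7, and C8-O7 and C6-N1 each drop to a single bond. In this step, as in every member of its class, a carbon-nitrogen bond forms, a carbon-oxygen bond forms, a carbon-nitrogen double bond becomes a single bond and a carbon-oxygen double bond becomes a single bond; the members are steps that start from two molecules, all from a public data set and recomputed here. Of a structure only the changing bonds, and which of them have an atom in common, decide on membership; 9 non-hydrogen atoms is the largest member's size.

One partner, `C[C:8](N)=[O:7]`, is acetamide: C8 is its carbonyl carbon, double-bonded to O7 and carrying a methyl group and an amino group. The other partner, `C/[N:1]=[CH:6]\N`, is a formamidine with a methyl group on N1. Its double bond runs from N1 to C6, and C6 carries one hydrogen and an amino group. N1 bears no hydrogen as drawn. Each new bond joins the amide to the formamidine. In N1-C8, the nitrogen end of the formamidine double bond meets the carbonyl carbon; in C6-O7, the carbon end of that double bond meets the carbonyl oxygen. The product, `C[N:1]1[CH:6](N)[O:7][C:8]1(C)N`, is a saturated four-membered ring running N1, C8, O7, C6. C8 now bears a methyl group and an amino group besides its two ring bonds, C6 a hydrogen and an amino group besides its two, and N1 its methyl group besides its two.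

Electronic energies in the gas phase, barriers from the separated molecules; both levels on geometries from B3LYP-D3(BJ)/def2-SVP. This step's barrier is 39.3 kcal/mol at M06-2X/def2-TZVP and 37.4 kcal/mol at ωB97M-V/def2-TZVP: it moves by -1.9 kcal/mol. In its class, 88 steps computed alike, the same change comes to -1.5 kcal/mol in the median and to between -2.3 kcal/mol and -0.9 kcal/mol in eight of ten: this step lies inside that span. For a next step of this class computed alike, add the class's median to its barrier at M06-2X/def2-TZVP and allow 0.8 kcal/mol either way for the barrier at ωB97M-V/def2-TZVP: the sum lay that near in eight of ten or more of the steps counted. With nothing added this step's barriers at M06-2X/def2-TZVP and at ωB97M-V/def2-TZVP lie 1.9 kcal/mol apart; once the median is added the distance is 0.4 kcal/mol (the sum: 37.8 kcal/mol): within the allowance. The 88 steps counted include this step.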